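`COC[NH2+:1][BH3-:8].C1CC1[N:6]=[CH2:4]>>COC[NH:1][BH2:8].C1CC1[NH:6][CH3:4]`

`Brc1ccc([NH2+:1][BH3-:8])cc1.C1CC1[N:6]=[CH2:4]>>Brc1ccc([NH:1][BH2:8])cc1.C1CC1[NH:6][CH3:4]`

One class holds both reactions shown: taken from left to right as drawn, either one is a transfer of two hydrogens from an amine borane to an imine.

The two reactions differ in one group, the substituent on N1: a methoxymethyl group in the methoxymethyl member, a 4-bromophenyl group in the 4-bromophenyl member. On the left-hand side of each reaction stands an amine borane with a formal positive charge on N1 and a formal negative charge on B8, N1 bearing H1 and B8 bearing H8. Beside it stands the imine common to both members, whose N6 carries a cyclopropyl ring and whose C4 is a methylene end. On the right-hand side stand a neutral molecule holding N1, B8 and the changed group, and a secondary amine holding N6 and C4, with C4 now a methyl group. The right-hand side has two bonds that the left-hand side lacks, H1-N6 and H8-C4. Gone are H1-N1 and B8-H8, and C4-N6 drops to a single bond. On both sides the changed group is bonded directly to N1, an atom whose bonds change. In the methoxymethyl member a methylene carbon attaches to N1, and the ether oxygen stands on that carbon. In the 4-bromophenyl member a ring carbon attaches to N1, and the bromine stands para to it.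

Both reaction energies are defined alike: the difference between the separate, relaxed molecules of the two sides, with the left-hand side subtracted; the level B3LYP-D3(BJ)/def2-SVP and the gas phase are common to the four reaction energies; the same structures, optimised at B3LYP-D3(BJ)/def2-SVP, are used for both kinds of energy, and the harmonic frequencies come from that level; lower means more negative or less positive, and a lower member is named only where the two differ by more than 1.0 kcal/mol; in the free energies the temperature is 298.15 K and each molecule is an ideal gas at 1 atm.

The methoxymethyl member's reaction energy in electronic energy amounts to -30.0 kcal/mol, the 4-bromophenyl member's to -34.8 kcal/mol, so that the 4-bromophenyl member lies 4.8 kcal/mol lower.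

For the reaction energy in free energy the calculation returns -28.0 kcal/mol for the methoxymethyl member and -32.3 kcal/mol for the 4-bromophenyl member; the difference comes to 4.3 kcal/mol, and the lower value belongs to the 4-bromophenyl member.

On paper, the 4-bromophenyl member's reaction forwards and the methoxymethyl member's backwards add up to an exchange, whose energy is the 4-bromophenyl member's reaction energy less the methoxymethyl member's.

On going from electronic energy to free energy the reaction energy of the methoxymethyl member shifts by +2.0 kcal/mol, the one of the 4-bromophenyl member by +2.5 kcal/mol; that takes the difference from -4.8 kcal/mol to -4.3 kcal/mol: a change of 0.5 kcal/mol.

For 152 counted pairs from 126 reactions of the class, a reaction energy shifts by 2.0 kcal/mol in the median, a difference by 0.4 kcal/mol (sizes only); eight in ten differences change by 0.8 kcal/mol at most; a lower member is named in electronic energy in 96 pairs; in free energy that member stays lower in 84, gives way in none, and the call is too close in 12; this pair is one of the pairs counted for the class.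

For one more pair from the class, the difference in electronic energy serves as the estimate in free energy, to within 0.8 kcal/mol eight times out of ten; in 84 of the 96 ranked pairs the lower member stays the same; for a single reaction energy the median shift is 2.0 kcal/mol: at least twice a difference's 0.4 kcal/mol; what is measured is the change of the kind of energy, not the error of the harmonic treatment.

Carried over unchanged, this pair's difference would be off by 0.5 kcal/mol, within the 0.8 kcal/mol allowed; and the 4-bromophenyl member keeps the lower reaction energy from electronic energy to free energy.

How often such an estimate holds was counted on some computed cases of the class; for further cases it may hold less often.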